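The step as drawn: `O=C(NCC1CCCCC1)n1cnnc1[S@:4]([CH2:6][CH:8]=[CH2:7])=[O:5]>>O=C(NCC1CCCCC1)n1cnnc1[S:4][O:5][CH2:7][CH:8]=[CH2:6]`. What sits on the reacting atoms? S4 carries three groups: O5 by a double bond, C6 of the allyl group by a single bond, and a carbon of the ring. The allyl group is C6, a methylene, joined to C8, which is double-bonded to the terminal methylene C7. O5 bears nothing else in the reactant.

The ring is five-membered and holds three nitrogen atoms. One ring nitrogen, next to the carbon bearing sulfur, carries a carbonyl group, and this continues through an amide nitrogen and a methylene to a cyclohexane ring.

What must change? Comparing the two sides, C7-O5 forms and C6-S4 breaks. C8-C6 becomes double, C7-C8 becomes single, and S4-O5 falls to a single bond. This is a [2,3]-sigmatropic shift of an allyl sulfoxide.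

The structures settle the connectivity and nothing beyond it. How far apart do the reacting atoms lie at the saddle point, how much bonding do they share there, and how high does the step stand?

For a yardstick, the optimised reactant has C6-S4 at 1.82 Å at the reactant end, and the optimised product has C7-O5 of length 1.45 Å at the path's end. The saddle point shows lengths of 2.05 Å for C7-O5 and 2.43 Å for C6-S4 at the saddle.

How much bonding do those distances stand for? In what comes next, bond orders are Wiberg's, taken from GFN2-xTB. The saddle point carries a bond order of 0.30 for C7-O5 at the transition state and a bond order of 0.37 for C6-S4. What do S4-O5, C8-C6 and C7-C8 carry in that same structure? The calculation assigns a bond order of 1.55 for S4-O5, a bond order of 1.48 for C8-C6 and a bond order of 1.48 for C7-C8.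

Geometry and bonding say nothing yet about energy, and any energy needs its terms stated. The source of both energies and geometries is OrbMol v2 (a neural network potential). The scale is gas-phase electronic energy, from the path's first minimum, unless noted.

How high is the step, then? The computation finds a barrier of 23.3 kcal/mol. And what separates the two sides in energy? The step closes with a -1.5 kcal/mol reaction energy, from start to end of the path. The barrier comes from one initial conformer. The potential imitates ωB97M-V/def2-TZVPD. The energy of the saddle point was lowered by three tenths of a kcal/mol, to agree with DFT on like steps. The sign of the gas-phase reaction energy is no guide to solution, where an allylic sulfoxide is as a rule favoured over its sulfenate, though less so with an electron-poor ring on sulfur.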